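Question: for the boat path from `C=CCSC(=C)N(C)C` to `C=CCCC(=S)N(C)C`, what does a forecast made from the structures alone say about the barrier, the two partial bonds and the position of the transition state, and what does the calculation say to each item?

The forecaster thought at once of an allyl group that migrates from sulfur to carbon through a cyclic arrangement of the reacting atoms. The drawn structures show what has to happen, and the labelled reaction `CN(C)[C:5]([S:2][CH2:4][CH:1]=[CH2:3])=[CH2:6]>>CN(C)[C:5](=[S:2])[CH2:6][CH2:3][CH:1]=[CH2:4]` fixes the names. S2-C4 breaks. C6-C3 forms. C5 carries the dimethylamino group, S2 and the methylene end C6. The reacting atoms form a ring of six atoms at the transition state, and its shape on this path is the boat.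

On the barrier, the forecaster reasoned that the dimethylamino group on C5 would push electron density toward C6, and that C6 would therefore attack C3 willingly. It reasoned that the same group would steady positive character on C5 as the bond to sulfur loosens. The forecaster argued that such help should keep the base cost of the shift low. It expected the boat to cost extra, since the two three-atom fragments would lie eclipsed over one another. The forecaster concluded that the barrier should end up moderate.

On the geometry, the forecaster reasoned that sulfur would tolerate a long partial bond, since its normal bond to carbon is already long. It therefore expected S2-C4 to be well stretched at the transition state. The forecaster thought that a strongly bound product would drive the step, and that C6-C3 should for that reason still be long at the transition state.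

On the position, the forecaster judged that breaking and forming would both stand about midway. It guessed a central transition state.

Now the calculation, starting with the course of the path: the path has a single stage. The geometry of the saddle point comes next, bond by bond. For the new carbon-carbon bond the optimised structure has C6-C3 at 2.31 Å at the transition state, and the same bond stands as C6-C3 at 1.55 Å at the product end of the path. The blind forecast of 2.30 Å for C6-C3 at the transition state came out 0.01 Å too short, which counts as a hit. The bond from sulfur to the allyl carbon begins as S2-C4 at 1.83 Å at the reactant end of the path, and the saddle point shows S2-C4 at 2.36 Å at the transition state. On this second distance, the forecast of 2.55 Å for S2-C4 came out 0.19 Å too long.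

How far have the bonds come in electronic terms? A word on definitions is needed here: the charges are IAO charges and the bond orders are of Wiberg's kind, in the IAO basis, at B3LYP-D3(BJ)/def2-SVP. The two bonds of the migration show a C6-C3 bond order of 0.34 at the transition state and an S2-C4 bond order of 0.48. Expressed as progress, C6-C3 has made 34% of its change in bond order, and S2-C4 has made 51% of its change in bond order. The four bonds that only change their order can be read alongside: the saddle point has a C5-S2 bond order of 1.24 and a C4-C1 bond order of 1.41, then a C6-C5 bond order of 1.44 and a C1-C3 bond order of 1.51. The measure of evenness over the bonds is a synchronicity of 0.80 at the transition state. For the pair of forming and breaking bonds, on average the two forming and breaking bonds stand at 43% of their change in bond order at the transition state. As to where the saddle point lies along the path, the blind forecast that the transition state would be central holds: the transition state is central.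

Sulfur is the atom whose charge is worth a look: the analysis finds 0.11 e on S2 at the reactant end of the path and -0.11 e on S2 at the transition state.

What remains is the energy, and its convention comes before any value: barriers are counted from the minimum at the reactant end of the path; unless something else is named they are given in electronic energy, in the gas phase, at ωB97M-V/def2-TZVP//B3LYP-D3(BJ)/def2-SVP. The two ends of the path are separated by a reaction energy in electronic energy between the minima at the two ends of the path at ωB97M-V/def2-TZVP//B3LYP-D3(BJ)/def2-SVP in the gas phase that comes to -17.2 kcal/mol. The medium was varied as well: going from the gas phase to the SMD (solvation model based on density) continuum model of toluene at B3LYP-D3(BJ)/def2-SVP, in electronic energy, moves the barrier, counted from the reactant at its lowest located minimum, by 0.8 kcal/mol, which counts as about the same, and going from the gas phase to the SMD (solvation model based on density) continuum model of acetonitrile at B3LYP-D3(BJ)/def2-SVP, in electronic energy, moves the barrier, counted from the reactant at its lowest located minimum, by 1.0 kcal/mol, which counts as about the same. The height of the saddle point depends on the method used for the single point: with the saddle point and the minima on both sides kept as optimised at B3LYP-D3(BJ)/def2-SVP, the barrier in electronic energy above the minimum at the reactant end of the path in the gas phase comes to 18.1 kcal/mol at B3LYP-D3(BJ)/def2-SVP, 17.2 kcal/mol at B3LYP-D3(BJ)/6-31G(d), 24.4 kcal/mol at ωB97X-D/6-311+G(d,p), 25.7 kcal/mol at ωB97X-D/def2-TZVP and 26.0 kcal/mol at ωB97M-V/def2-TZVP. The blind forecast of 24.0 kcal/mol for the barrier in electronic energy above the minimum at the reactant end of the path at ωB97M-V/def2-TZVP//B3LYP-D3(BJ)/def2-SVP in the gas phase came out 2.0 kcal/mol too low, which counts as a hit.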